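At the reactant end of the path two molecules lie side by side in a complex. One is `C/[CH:7]=[CH:4]\O`, a carbon-carbon double bond C4-C7 in which C4 bears a hydroxyl group and C7 a methyl group. The other is `C[C:8](C)=[NH:1]`, a carbon-nitrogen double bond C8-N1 in which C8 bears two methyl groups and N1 one hydrogen.

What has to happen is read off the product, `C[C:8]1(C)[NH:1][C@@H:4](O)[C@H:7]1C`. It holds a ring of four atoms, N1, C4, C7 and C8. Two bonds form, C8-C7 and N1-C4. C4-C7 drops to a single bond, and C8-N1 drops to a single bond as well. No atom leaves and no hydrogen moves. The reacting atoms form a ring of four atoms at the transition state too.

That leaves several questions. How many stages does the path have? Where on it does the transition state lie? How do the two new bonds stand there, one against the other? How high is the barrier?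

Two conventions are needed to follow the path. On the bonds, by bond order is meant the Wiberg bond order in the IAO basis. On the energies, unless something else is named, an energy here is an electronic energy at B3LYP-D3(BJ)/def2-SVP in the gas phase, and a barrier is counted from the complex of the two partners.

How many stages are there? The calculation finds that along the path the bonds change in one stage.

Where is the top of the path, and what do the gaps between C8 and C7 and between N1 and C4 look like there? In the computed path, at 28% of the stretch of the path in which the bonds change the electronic energy at B3LYP-D3(BJ)/def2-SVP in the gas phase is 60.8 kcal/mol above the complex of the two partners, with C8-C7 at 2.14 Å (bond order 0.35), N1-C4 at 2.08 Å (0.33). This is the saddle point itself: the transition state lies at 28% of the stretch of the path in which the bonds change. As for its character, judged by how far the bond changes have come, the transition state is early.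

How do the two new bonds compare at that point? According to the computed bond orders, at the transition state, C8-C7 and N1-C4 are about equally far along. Further along, C8-C7 is half changed at 33% of the stretch of the path in which the bonds change, and N1-C4 is half changed at 36% of that stretch.

How high is the barrier, then? The geometry's own level yields a barrier in electronic energy above the complex of the two partners at B3LYP-D3(BJ)/def2-SVP in the gas phase that comes to 60.8 kcal/mol. A single-point energy on the same geometries yields a barrier in electronic energy above the complex of the two partners at ωB97M-V/def2-TZVP//B3LYP-D3(BJ)/def2-SVP in the gas phase that comes to 62.5 kcal/mol.

What remains is the product end, where the thing to look at is the closed ring: the lengths of its two new edges and the energy that goes with them. There, at 98% of the stretch of the path in which the bonds change the electronic energy at B3LYP-D3(BJ)/def2-SVP in the gas phase is 1.9 kcal/mol above the complex of the two partners, with C8-C7 at 1.66 Å (bond order 0.93), N1-C4 at 1.56 Å (0.92).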